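Which bonds have to be made and broken, by atom label, in `CC[CH2:7][C:8](=O)[N:3]=[N+:2]=[N-:4]>>CC[CH2:7][N:3]=[C:8]=O.[N:2]#[N:4]`? The step drawn here, read from left to right, is a Curtius rearrangement. On the left stands one molecule, butanoyl azide: the carbonyl carbon C8 carries the oxygen, the methylene carbon C7 of a propyl chain, and the azide chain N3, N2, N4. In that chain N2 has the formal positive charge and N4 the formal negative charge. On the right stand two molecules: propyl isocyanate and molecular nitrogen, made up of N2 and N4. One bond is new on the product side: C7-N3. Two bonds are gone: C7-C8, which tied the propyl chain to the carbonyl carbon, and N3-N2, which tied the inner azide nitrogen to the other two. C8-N3 rises to a double bond, and N2-N4 rises to a triple bond. On the product side C7 carries N3, beside its ethyl group and two hydrogens. Neither product carries a formal charge. Reaction energies are differences between the separate, relaxed molecules of the two sides; the comparison is of electronic energies in the gas phase; only the level of the energy changes: the geometries are those of B3LYP-D3(BJ)/def2-SVP. From B3LYP/def2-SVP to B3LYP-D3(BJ)/def2-SVP this step's reaction energy goes from -46.0 kcal/mol to -43.4 kcal/mol, a shift of +2.6 kcal/mol. Within the class, over 224 counted steps, the median shift is +3.2 kcal/mol, with eight of ten between +2.4 kcal/mol and +3.8 kcal/mol; this step is among those counted and lies inside that span. On a further step of the class, the estimate of the reaction energy at B3LYP-D3(BJ)/def2-SVP is the value at B3LYP/def2-SVP plus 3.2 kcal/mol, with a margin of 0.8 kcal/mol, that span's farthest reach from its median; such a margin covers the move from one level to the other and says nothing of the error left at the second. For this step the rule yields -46.0 kcal/mol plus 3.2 kcal/mol, that is -42.8 kcal/mol; the value computed at B3LYP-D3(BJ)/def2-SVP is -43.4 kcal/mol; the difference, 0.6 kcal/mol, is inside the margin. On the same geometries the more reliable ωB97M-V/def2-TZVP gives this step a reaction energy of -52.2 kcal/mol.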